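How high is the barrier for this step? That is the question on our board, and we start from the drawing, reading it atom by atom before we touch any figure.

`[Rh+2:6]<-1<-2<-3<-4([O:2]C(C)=[O:4])(<-[n:1]5cc(ccc5-c5oc6cc(ccc6[cH:3]5)OC)C(N)=O)<-[cH-]5[cH]1[cH]4[cH]2[cH]35>>[Rh+2:6]<-1<-2<-3<-4<-5(<-[cH]6[cH]2[cH-]3[cH]5[cH]46)(<-[O:2]=C(C)[OH:4])[c:3]2c3c(cc(OC)cc3)oc2-c2[n:1]1cc(C(N)=O)cc2`

Both geometries and energies come from the neural network potential OrbMol v2.

We take the starting complex first and ask what sits on the metal. Arrows in the drawing mark ligand atoms that lend electrons to the metal, and neighbouring carbons with arrows are held side-on as one unit. At the start Rh6 holds cyclopentadienyl and acetate. The acetate reaches Rh6 through O2, and its other oxygen, O4, stays unattached. A pyridine ring reaches Rh6 through N1. That ring carries a carboxamide group, and the carbon beside N1 carries a benzofuran ring with a methoxy group on its benzene part. On the furan part of the benzofuran sits C3, and C3 holds H3.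

Which atoms move? In the drawing Rh6-C3 and H3-O4 form while C3-H3 breaks. In the end complex, the pyridine and the benzofuran hold Rh6 through N1 and C3, and the acetic acid stays on through O2 with the former H3 on O4. As drawn, the step is a metalation of an aromatic carbon by rhodium, with the proton passed to a bound carboxylate.

The drawing leaves some questions open. Is C3 already within reach of the metal? At the start C3 touches Rh6, though the drawing shows no bond. What charge do we carry on the board? The whole carries a single positive charge overall, and the counterion was left out. Where in the cycle do we stand? This is one step of the cycle, from a complex taken as formed. What about the carboxylate chelate? Opening the carboxylate chelate comes before this step and is not in the barrier.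

Now for the shape at the three points. We follow the travelling hydrogen first, as H3 leaves C3 and heads for O4. C3-H3 passes from 1.08 Å at the start to 1.28 Å at the saddle point. H3-O4 is 1.36 Å in the transition state and 0.98 Å at the end. The angle C3-H3-O4 is 173° in the transition structure. We then turn to the metal, where C3 settles onto Rh6 and the new ring forms. At the saddle point Rh6-C3 comes to 2.17 Å; it is 2.40 Å at the start and 2.02 Å at the end. Rh6-O2 is 2.07 Å in the transition state, against 2.03 Å at the start and 2.14 Å at the end. At the transition state the angle N1-Rh6-C3 is 79°, at the end 79°. At the transition state the angle O2-Rh6-C3 comes to 98°.

Last come the energies, and we note what stands behind them. OrbMol v2 aims to copy ωB97M-V/def2-TZVPD; a small network trained at this level on like steps corrected its electronic energies. Electronic energies contain no zero-point energy, and a hydrogen moves in this step. Energies are gas-phase electronic energy, counted from the first minimum. We can now answer our opening question: the step has a barrier of 8.9 kcal/mol. One initial conformer lies behind the barrier. The step ends 9.2 kcal/mol below its start, and the board gives 18.1 kcal/mol for the reverse step.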